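To the forecaster, the first thought on seeing the structures was that this would be a fragmentation through a four-membered arrangement of reacting atoms. The starting molecule `C=[CH:3][CH:7](C)[C:5](=[O:1])[NH:8]O` carries a vinyl group and a methyl group on C7, and C7 is joined to the carbonyl carbon C5, whose nitrogen N8 bears a hydroxyl group. The products are `C[CH:7]=[C:5]=[O:1]` and `C=[CH:3][NH:8]O`. Read off the drawings, N8-C3 forms, C7-C3 breaks and N8-C5 breaks, and C7-C5 rises to a double bond in the cumulated product.

The forecaster reasoned that C3, C7, C5 and N8 would close a quadrilateral at the saddle point. It reasoned that such a reorganisation would enjoy no cyclic stabilisation. The forecaster argued that a carbon-carbon single bond and the amide-type carbon-nitrogen bond would have to be paid for while the new bond to the vinylic carbon would be only partly made. On that account the barrier was expected to lie beyond ordinary pericyclic values. The substituents were expected to shift this only slightly: the forecaster thought that the neighbouring double bond would help nitrogen to attach at C3, that the hydroxyl group would add to the push of the nitrogen, and that the methyl group would steady the developing ketene carbon.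

For the geometry, the forecaster assumed that the amide linkage would resist cleavage until the new bond was under way, so that the bond from nitrogen to the carbonyl carbon should be stretched but not yet broken. The forming bond from nitrogen to C3 was expected to remain clearly longer than a full single bond. The forecaster pictured one bond roughly midway in breaking and the other roughly midway in forming, and it reasoned that the transition state should sit about midway along the path.

Geometry comes first in the calculation. The optimised saddle point, identified by a single imaginary frequency of 733i cm-1, is set against a product end that shows N8-C3 measuring 1.40 Å at the product end of the path. For the forming bond, the computed structure has N8-C3 measuring 1.69 Å at the transition state. On this distance, the forecast of 2.05 Å for N8-C3 is 0.36 Å longer than the calculated value. The amide bond starts with N8-C5 measuring 1.35 Å at the reactant end of the path, and the saddle point shows N8-C5 measuring 1.55 Å at the transition state. The forecast of 1.85 Å for N8-C5 is 0.30 Å longer than the calculated value. The remaining breaking bond is described by C7-C3 measuring 1.51 Å at the reactant end of the path and then by C7-C3 measuring 1.90 Å at the transition state.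

The motion along the imaginary mode can be divided among these three bonds: of the stretching of the three forming and breaking bonds in the imaginary mode, C7-C3 makes up 52%, and of the stretching of the three forming and breaking bonds in the imaginary mode, N8-C3 makes up 43%. For the third bond, of the stretching of the three forming and breaking bonds in the imaginary mode, N8-C5 makes up 6%.

The cost of reaching this structure is the next question. As a convention for what follows, energies are given in electronic energy at ωB97M-V/def2-TZVP//B3LYP-D3(BJ)/def2-SVP in the gas phase, unless something else is named, and a barrier is counted from the minimum at the reactant end of the path. The calculation finds an 87.6 kcal/mol barrier in electronic energy above the minimum at the reactant end of the path at ωB97M-V/def2-TZVP//B3LYP-D3(BJ)/def2-SVP in the gas phase. With respect to this height, the blind forecast of 58.0 kcal/mol for the barrier in electronic energy above the minimum at the reactant end of the path at ωB97M-V/def2-TZVP//B3LYP-D3(BJ)/def2-SVP in the gas phase lies 29.6 kcal/mol under the calculated value. The two ends of the path are separated by a reaction energy in electronic energy between the minima at the two ends of the path at ωB97M-V/def2-TZVP//B3LYP-D3(BJ)/def2-SVP in the gas phase that comes to 35.4 kcal/mol.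

How far has each bond come at the saddle point? For this analysis, the bond orders are of Wiberg's kind, in the IAO basis and the charges are IAO charges, at B3LYP-D3(BJ)/def2-SVP. Among the bonds that are made or cleaved, N8-C3 stands at 56% of its change in bond order at the transition state, and C7-C3 stands at 44% of its change in bond order. For the amide bond, N8-C5 stands at 38% of its change in bond order. In terms of the orders themselves, the bond order of C7-C3 at the transition state, 0.57, is smaller than that of N8-C5, 0.78. The two bonds that only change their order appear as C7-C5 with a bond order of 1.14 at the transition state and C5-O1 with a bond order of 1.80. Over the set, the three forming and breaking bonds have made 46% of their change in bond order on average, and the analysis assigns a synchronicity of 0.89 at the transition state. As to where the saddle point lies on the path, the blind forecast that the transition state would be central holds: the saddle point is central.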